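`COc1ccccc1[C:3]#[C:8][CH2:4][O:5][CH:9]=[CH2:7]`

C7-C3 is the bond to be made and O5-C4 the bond to be broken in `COc1ccccc1[C:3]#[C:8][CH2:4][O:5][CH:9]=[CH2:7]>>COc1ccccc1[C:3]([CH2:7][CH:9]=[O:5])=[C:8]=[CH2:4]`. As drawn, from left to right, this step is a propargyl Claisen-type [3,3]-sigmatropic rearrangement to an allene.

The reactant, `[CH2:7]=[CH:9][O:5][CH2:4][C:8]#[C:3]c1ccccc1OC`, is an aryl propargyl vinyl ether. Its benzene ring carries two substituents on neighbouring ring carbons: a methoxy group and the alkyne. The alkyne carbon C3 is bonded to that ring and joined by a triple bond to C8. C8 bears the methylene carbon C4, and C4 bears the ether oxygen O5. The other substituent of O5 is the vinyl group: C9, a carbon with one hydrogen, joined by a double bond to the methylene end C7. C3, C8, C4, O5, C9 and C7 make up an open chain in the reactant, with C3 and C7 at its two ends and O5-C4 at its middle. These are the reacting atoms, and at the saddle point they form a ring of six atoms. The benzene ring and the methoxy group take part in none of the drawn bond changes.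

Four further bonds change their drawn order in the same step. C9-O5 rises to a double bond, and C7-C9 drops to a single bond. C4-C8 rises to a double bond, and C8-C3, a triple bond in the reactant, drops to a double bond. New in the product, `[CH2:4]=[C:8]=[C:3]([CH2:7][CH:9]=[O:5])c1ccccc1OC`, are an allene running through C3, C8 and the methylene end C4, and an aldehyde: C3 now bears the aryl ring and C7, and C7 bears the carbonyl carbon C9, with O5 as its oxygen.

Gas phase, electronic energies, barriers from the reactant at its lowest located minimum; the geometries come from B3LYP-D3(BJ)/def2-SVP. This step's barrier is 32.8 kcal/mol at B3LYP/def2-SVP and 28.2 kcal/mol at B3LYP-D3(BJ)/def2-SVP: it moves by -4.6 kcal/mol. In its class, 112 steps computed alike, the same change comes to -2.3 kcal/mol in the median and to between -3.9 kcal/mol and -1.1 kcal/mol in eight of ten: this step lies under the lower end of that span. The barrier at B3LYP/def2-SVP with the class's median added came within 1.6 kcal/mol of the barrier at B3LYP-D3(BJ)/def2-SVP in eight of ten or more of these steps: allow for as much on a next step of the class. Held against this step: the sum, 30.5 kcal/mol, lies 2.3 kcal/mol from the barrier at B3LYP-D3(BJ)/def2-SVP, 28.2 kcal/mol: outside the allowance.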